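`C/[C:8]([N:1]=[N+:6]=[N-:5])=[N:2]\c1cc(F)cc(F)c1`

Let us start with what is on the board. C8 carries a methyl group and is doubly bonded to N2. N2 carries a phenyl ring with two fluorines. C8 also holds the azide chain through N1, and that chain runs on through N6 to the terminal N5. Written out, the step is `C/[C:8]([N:1]=[N+:6]=[N-:5])=[N:2]\c1cc(F)cc(F)c1>>C[c:8]1[n:1][n:6][n:5][n:2]1-c1cc(F)cc(F)c1`. The step drawn here, read from left to right, is an azide-tetrazole ring closure. The right-hand side is a five-membered ring of one carbon and four nitrogens. N2-N5 is the new bond, and the aryl group stays on N2.

What would we predict from these structures alone? The forecaster reasoned that the azide must bend and that N2 must turn to face N5. It judged that the geometry as drawn should leave a small conformational cost. The forecaster argued that electrons should flow from the lone pair on N2 into N5. It thought that the aryl group should draw that lone pair into its ring. The two fluorines were thought to withdraw further and to raise the barrier somewhat. The forecaster assumed that the methyl group on C8 should help slightly. It expected a barrier reachable near room temperature.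

For the overall energy the forecaster expected the tetrazole side to lie downhill. It reasoned that an aromatic ring should be created from the cumulated nitrogen bonds. The forecaster argued that a new bond should be gained at the cost of one pi bond. It thought that the electron-poor aryl group should disfavour the ring somewhat and that the sign should stay the same.

Now we need a convention. Unless something else is named, an energy here is an electronic energy at ωB97M-V/def2-TZVP on geometries from B3LYP-D3(BJ)/def2-SVP in the gas phase, and a barrier is counted from the reactant at its lowest located minimum. How high is the climb? The calculation gives a 15.7 kcal/mol barrier in electronic energy above the reactant at its lowest located minimum at ωB97M-V/def2-TZVP//B3LYP-D3(BJ)/def2-SVP in the gas phase. The blind forecast of 19.0 kcal/mol for the barrier in electronic energy above the reactant at its lowest located minimum at ωB97M-V/def2-TZVP//B3LYP-D3(BJ)/def2-SVP in the gas phase came out 3.3 kcal/mol too high.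

Now we move the zero. Counting along the path itself, we arrive at a 15.7 kcal/mol barrier in electronic energy above the minimum at the reactant end of the path at ωB97M-V/def2-TZVP//B3LYP-D3(BJ)/def2-SVP in the gas phase.

Next we hold the geometries fixed and change only the method on top of them. On the geometries optimised at B3LYP-D3(BJ)/def2-SVP, the saddle point's and those of the minima on both sides, the barrier in electronic energy above the reactant at its lowest located minimum in the gas phase comes to 14.8 kcal/mol at B3LYP-D3(BJ)/def2-SVP, 15.3 kcal/mol at B3LYP-D3(BJ)/def2-TZVP, 15.5 kcal/mol at PBE0-D3(BJ)/def2-TZVP, 17.0 kcal/mol at ωB97X-D/def2-TZVP and 15.7 kcal/mol at ωB97M-V/def2-TZVP. Each entry can be set against the method that made the geometries. Going from B3LYP-D3(BJ)/def2-SVP to B3LYP-D3(BJ)/def2-TZVP//B3LYP-D3(BJ)/def2-SVP, in electronic energy in the gas phase, moves the barrier, counted from the reactant at its lowest located minimum, by 0.5 kcal/mol, which counts as about the same. On the board beside it, going from B3LYP-D3(BJ)/def2-SVP to PBE0-D3(BJ)/def2-TZVP//B3LYP-D3(BJ)/def2-SVP, in electronic energy in the gas phase, moves the barrier, counted from the reactant at its lowest located minimum, by 0.7 kcal/mol, which counts as about the same. In the third column, going from B3LYP-D3(BJ)/def2-SVP to ωB97X-D/def2-TZVP//B3LYP-D3(BJ)/def2-SVP, in electronic energy in the gas phase, raises the barrier, counted from the reactant at its lowest located minimum, by 2.2 kcal/mol.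

Last come the continuum models, one pair for each of two media. Going from the gas phase to a conductor-like polarizable continuum model of acetonitrile at B3LYP-D3(BJ)/def2-SVP, in electronic energy, moves the barrier, counted from the reactant at its lowest located minimum, by 0.5 kcal/mol, which counts as about the same. Beside it we write the other model of that medium, where going from the gas phase to the SMD (solvation model based on density) continuum model of acetonitrile at B3LYP-D3(BJ)/def2-SVP, in electronic energy, lowers the barrier, counted from the reactant at its lowest located minimum, by 1.3 kcal/mol. For the second medium, going from the gas phase to a conductor-like polarizable continuum model of toluene at B3LYP-D3(BJ)/def2-SVP, in electronic energy, moves the barrier, counted from the reactant at its lowest located minimum, by 0.2 kcal/mol, which counts as about the same. Its other model fills the final line, and going from the gas phase to the SMD (solvation model based on density) continuum model of toluene at B3LYP-D3(BJ)/def2-SVP, in electronic energy, moves the barrier, counted from the reactant at its lowest located minimum, by 0.9 kcal/mol, which counts as about the same.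

Where does the step lead?

We find a reaction energy of -15.9 kcal/mol in electronic energy between the minima at the two ends of the path at ωB97M-V/def2-TZVP//B3LYP-D3(BJ)/def2-SVP in the gas phase. We also have a reaction energy of -15.9 kcal/mol in electronic energy between the separate, relaxed molecules of the two sides at ωB97M-V/def2-TZVP//B3LYP-D3(BJ)/def2-SVP in the gas phase. We note a reaction energy of -10.1 kcal/mol in electronic energy between the minima at the two ends of the path at B3LYP-D3(BJ)/def2-SVP in the gas phase. For the energy of the whole step, the blind forecast of -14.0 kcal/mol for the reaction energy in electronic energy between the separate, relaxed molecules of the two sides at ωB97M-V/def2-TZVP//B3LYP-D3(BJ)/def2-SVP in the gas phase came out 1.9 kcal/mol too high, which counts as a hit.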